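What happens in this step, and how high is its barrier?

Begin with the groups on the drawing: `CC(=O)O/[CH:2]=[CH:8]\[CH:3]=[CH2:1].CC(=O)[C:7]#[CH:6]>>CC(=O)O[C@@H:2]1[CH:8]=[CH:3][CH2:1][CH:6]=[C:7]1C(C)=O`. An acetoxy group sits on C2, bound through its oxygen, and an acetyl group sits on C7; C1 is a bare methylene end, and C6 carries one hydrogen.

The step drawn here, read from left to right, is a Diels-Alder reaction with an alkyne as the dienophile. Turning an acyl group about its bond to the alkyne carbon can give more than one saddle point, and only one of them is given here, so its barrier is not shown to be the lowest; in a check of twelve reactions of ester and ketone alkynes (b3lyp-d3bj with def2-svp, three starts each, one group turned) two or three were found, the next about as high as the lowest on ten.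

The diene `[CH2:1]=[CH:3]/[CH:8]=[CH:2]\OC(C)=O` is a chain of four carbons, C1, C3, C8 and C2, with double bonds at C1-C3 and C8-C2 and a single bond at C3-C8. The double bond at C8-C2 is drawn cis, with the acetoxy oxygen and C3 on the same side. The dienophile `[CH:6]#[C:7]C(C)=O` is a terminal alkyne whose triple bond runs between C6 and C7. Two new bonds form, C1-C6 and C2-C7, one at each end of the diene. C3-C8 rises to a double bond, C1-C3 and C8-C2 each drop to a single bond, and C6-C7 drops from a triple to a double bond. The product `CC(=O)O[C@@H:2]1[CH:8]=[CH:3][CH2:1][CH:6]=[C:7]1C(C)=O` is a six-membered carbon ring. In it C2 is a stereocentre bearing hydrogen and the acetoxy group, C1 is a ring methylene, and C7 bears the acetyl group at a ring double bond.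

One level throughout, B3LYP-D3(BJ)/def2-SVP, geometries and harmonic frequencies included; 298.15 K, ideal gases at 1 atm each; in this class two molecules meet at the saddle point; each barrier is taken from the separated molecules. The Gibbs free energy of activation is the electronic barrier plus the changes in zero-point energy and thermal enthalpy, plus the entropy term, which is minus the temperature times the change in entropy. This step has an electronic barrier of 10.1 kcal/mol; in free energy it stands at 25.4 kcal/mol: a correction of +15.3 kcal/mol. +14.5 kcal/mol is the entropy term by itself: where two molecules moved and turned freely, one unit does so at the saddle point, and the rest has become vibration. Counted over 377 of the class's steps, the correction has a median of +13.5 kcal/mol; the middle four fifths reach from +11.9 kcal/mol to +15.3 kcal/mol; the step told here lies at the upper end of that range. An estimate for a further step of the class: its electronic barrier and 13.5 kcal/mol on top, give or take 1.8 kcal/mol; at least four counted steps in five bear that out. Here: 10.1 kcal/mol plus 13.5 kcal/mol makes 23.6 kcal/mol, against 25.4 kcal/mol computed: 1.8 kcal/mol apart, inside the margin. With the geometries unchanged, a better level, ωB97M-V/def2-TZVP, gives this step an electronic barrier of 21.2 kcal/mol.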